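`[H]/[N:2]=[C:9]([CH:8]=O)\[CH:1]=[CH:6]/N`

C8-C6 to make, C9-C8 to break, in `[H]/[N:2]=[C:9]([CH:8]=O)\[CH:1]=[CH:6]/N>>N[CH:6]([CH:8]=O)[CH:1]=[C:9]=[NH:2]`. What changes in this step is this: a carbon-carbon bond forms, a carbon-carbon bond breaks, a carbon-carbon single bond becomes a double bond and a carbon-carbon double bond becomes a single bond; the class of this step holds steps that start from one molecule, taken from two public data sets and computed anew, that share one pattern of such changes with it. The sorting looks at the changing bonds and at which of them share an atom, at nothing beyond in the molecule; the members hold up to 10 non-hydrogen atoms.

The reactant is one open chain of four carbons, running C8, C9, C1, C6, with no ring anywhere in the drawing. C8 is an aldehyde carbon: it carries a hydrogen and a double-bonded oxygen, and its one carbon neighbour is C9. C9 is an imine carbon, double-bonded to N2, and N2 carries one hydrogen. C9 has no hydrogen; its third bond goes to C1. C1 carries a hydrogen and is double-bonded to C6. C6 carries a hydrogen and an amino group, and that amino group on the alkene gives the chain an enamine end.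

The formyl group changes its carbon partner: C9-C8 breaks, and C8-C6 forms at the amino-bearing end of the chain. At the saddle point C9, C1, C6 and C8 make up a four-membered ring, with N2 outside it. In the same step C9-C1 rises to a double bond and C1-C6 drops to a single bond. The product is a ketenimine: C9 now bears two double bonds, one to C1 and one to N2. C6 is now a saturated carbon bearing the amino group, the formyl group, a hydrogen and C1.

The two barriers are taken from the minimum at the reactant end of the path; one level serves throughout, B3LYP-D3(BJ)/def2-SVP, for geometries and harmonic frequencies too; free energies are for an ideal gas at 1 atm, 298.15 K; in this class one molecule passes through the saddle point. From electronic to Gibbs free energy a barrier adds three changes: zero-point energy, thermal enthalpy, and entropy times minus the temperature. For this step the calculation gives 83.2 kcal/mol in electronic energy and 79.8 kcal/mol in free energy: its correction is -3.4 kcal/mol. -0.1 kcal/mol is the entropy term by itself: translation and nearly all rotation of the single molecule carry through to the saddle point unchanged. Over 812 counted steps of the class: a median correction of -2.1 kcal/mol, -3.8 kcal/mol to -0.1 kcal/mol for four in five; this step's correction lies inside that range. For a further step of the class: its electronic barrier less 2.1 kcal/mol, margin 2.0 kcal/mol: enough in at least four of five counted steps. For this step the median correction gives 81.1 kcal/mol, the computed barrier 79.8 kcal/mol: a gap of 1.3 kcal/mol, inside the margin.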